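Take the groups on the reacting atoms in this reaction, `CC[n:4]1[n:7][n:9][c:5](C)[n:6]1>>CC[N-:4][N+:6]#[C:5]C.[N:7]#[N:9]`: an ethyl group sits on N4, a methyl group sits on C5, and N6, N7 and N9 carry no substituent at all. The step drawn here, read from left to right, is a loss of dinitrogen from a 2,5-disubstituted tetrazole to a nitrile imine.

What is the reactant, then? It is `CC[n:4]1[n:7][n:9][c:5](C)[n:6]1`, a single five-membered ring drawn with four nitrogen atoms and one carbon atom, and it carries no formal charge. Walk round it from the nitrogen with the ethyl group: N4 is bonded to N7, N7 to N9, N9 to C5, C5 to N6, and N6 back to N4. So the two substituted ring atoms, N4 and C5, are not neighbours. N6 stands between them on one side, and the pair N7 and N9 stands between them on the other.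

Which bonds have to go? Two bonds break: C5-N9 and N4-N7. These are the two ring bonds that tie the pair N7 and N9 to the remainder of the molecule, so losing both opens the ring. How many molecules stand on the right? Two. One is `[N:7]#[N:9]`, dinitrogen, with a triple bond between N7 and N9. The other is the open chain `C[C:5]#[N+:6][N-:4]CC`, where N6 stays bonded to both N4 and C5. In that chain C5, with its methyl group, has a triple bond to N6, N6 bears a formal positive charge, and N4, with its ethyl group, bears a formal negative charge.

Counted from the minimum at the reactant end of the path: electronic energies, gas phase, geometries from B3LYP-D3(BJ)/def2-SVP throughout. 44.7 kcal/mol at B3LYP-D3(BJ)/def2-SVP, 41.4 kcal/mol at B3LYP-D3(BJ)/def2-TZVP: this step's barrier moves by -3.3 kcal/mol between the two. For that change the class's median is -3.4 kcal/mol over 40 steps computed alike; eight of ten lie between -3.6 kcal/mol and -3.3 kcal/mol; this step lies at the upper edge of that span. The barrier at B3LYP-D3(BJ)/def2-SVP with the class's median added came within 0.2 kcal/mol of the barrier at B3LYP-D3(BJ)/def2-TZVP in eight of ten or more of these steps: allow for as much on a next step of the class. Tried on this step: 41.3 kcal/mol expected, 41.4 kcal/mol found at B3LYP-D3(BJ)/def2-TZVP: off by 0.1 kcal/mol, inside the allowance.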